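I start with what is drawn. The diene is `CO/[CH:3]=[CH:9]\[CH:8]=[CH2:2]`. A methoxy group sits on C3, one end of the four-carbon chain. C2 at the other end is a plain methylene. The partner is `N#C[CH:5]=[CH2:4]`. Its cyano group sits on C5, and C4 is a methylene. The product is `CO[C@@H:3]1[CH:9]=[CH:8][CH2:2][C@@H:5](C#N)[CH2:4]1`, a six-membered ring.

Which bonds must change? C2-C5 forms. C3-C4 forms. C8-C9 rises to a double bond. C2-C8 drops to a single bond. C9-C3 drops to a single bond. C5-C4 drops to a single bond. The reacting atoms form a ring of six at the transition state, and its shape is endo.

How high is the climb? The forecaster reasoned that the methoxy group pushes up the filled frontier orbital of the diene and that the cyano group pulls down the empty orbital of the alkene. It reasoned that the small gap should keep the barrier down. The forecaster thought that the cis methoxy group would point inward in the reactive shape and would take back part of that help. For the reaction energy, the forecaster expected a large release from trading two pi bonds for two sigma bonds. It expected lost conjugation on both partners to trim that release.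

Now I need a convention: energies are given in electronic energy at ωB97M-V/def2-TZVP//B3LYP-D3(BJ)/def2-SVP in the gas phase, unless something else is named, and a barrier is counted from the separated molecules. I commit to the reference value, and the saddle point stands at a barrier of 22.7 kcal/mol in electronic energy above the separated molecules at ωB97M-V/def2-TZVP//B3LYP-D3(BJ)/def2-SVP in the gas phase. On the barrier, the blind forecast of 18.0 kcal/mol for the barrier in electronic energy above the separated molecules at ωB97M-V/def2-TZVP//B3LYP-D3(BJ)/def2-SVP in the gas phase was 4.7 kcal/mol too low. The other side of the step has a reaction energy in electronic energy between the separate, relaxed molecules of the two sides at ωB97M-V/def2-TZVP//B3LYP-D3(BJ)/def2-SVP in the gas phase that comes to -45.4 kcal/mol. The blind forecast of -40.0 kcal/mol for the reaction energy in electronic energy between the separate, relaxed molecules of the two sides at ωB97M-V/def2-TZVP//B3LYP-D3(BJ)/def2-SVP in the gas phase was 5.4 kcal/mol too high.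

Next I change the kind of energy, one step at a time. With zero-point energy I get a barrier of 24.7 kcal/mol in electronic energy with zero-point energy above the separated molecules at ωB97M-V/def2-TZVP//B3LYP-D3(BJ)/def2-SVP in the gas phase. The enthalpy version is a barrier of 23.6 kcal/mol in enthalpy above the separated molecules at ωB97M-V/def2-TZVP//B3LYP-D3(BJ)/def2-SVP in the gas phase. The free energy of activation is the free energy of the saddle point minus that of the starting molecules, thermal and entropic terms included. That quantity comes out as a barrier of 38.3 kcal/mol in free energy (harmonic, 1 atm) above the separated molecules at ωB97M-V/def2-TZVP//B3LYP-D3(BJ)/def2-SVP in the gas phase. Treating the low modes differently, I find a barrier of 38.4 kcal/mol in free energy (low modes after Grimme, 1 atm) above the separated molecules at ωB97M-V/def2-TZVP//B3LYP-D3(BJ)/def2-SVP in the gas phase. Changing the standard state leaves a barrier of 36.4 kcal/mol in free energy (harmonic, 1 M) above the separated molecules at ωB97M-V/def2-TZVP//B3LYP-D3(BJ)/def2-SVP in the gas phase.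

Then the level, on the same geometries: with the saddle point and the minima on both sides kept as optimised at B3LYP-D3(BJ)/def2-SVP, the barrier in electronic energy above the separated molecules in the gas phase comes to 16.5 kcal/mol at B3LYP-D3(BJ)/def2-SVP, 15.8 kcal/mol at B3LYP-D3(BJ)/6-31G(d), 19.9 kcal/mol at M06-2X/6-311+G(d,p), 21.7 kcal/mol at M06-2X/def2-TZVP and 22.7 kcal/mol at ωB97M-V/def2-TZVP. Solvent comes at the end of my walk. For acetonitrile, going from the gas phase to the SMD (solvation model based on density) continuum model of acetonitrile at B3LYP-D3(BJ)/def2-SVP, in electronic energy, moves the barrier, counted from the separated molecules, by 0.6 kcal/mol, which counts as about the same. For toluene, going from the gas phase to the SMD (solvation model based on density) continuum model of toluene at B3LYP-D3(BJ)/def2-SVP, in electronic energy, moves the barrier, counted from the separated molecules, by 0.1 kcal/mol, which counts as about the same.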